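In `N/N=[C:9](/N)[CH:2](O)[C-:3]=[NH2+:8]` the carbon C2 carries a hydroxyl group and a hydrogen, and it stands between two carbons. One is C9, the carbon of the amidrazone group, bonded to an amino nitrogen and doubly bonded to the hydrazone nitrogen. The other is C3, drawn with a negative formal charge and doubly bonded to the positively charged N8.

Which bonds have to change to reach `N/N=[C:9](N)\[C:3]([NH2:8])=[CH:2]\O`? C9-C2 breaks and C9-C3 forms, so the whole amidrazone group moves from one carbon to its neighbour. In the drawing, C3-C2 rises to a double bond and C3-N8 drops to a single bond. C9, C2 and C3 are the three reacting atoms, and at the transition state they form a ring of three.

How is the migrating carbon held between its two partners at that point? The calculation gives a geometry in which C9-C3 at the transition state, 1.71 Å, is shorter than C9-C2, 1.75 Å. For reference, it finds a C9-C2 distance of 1.53 Å at the reactant end of the path and a C9-C3 distance of 1.47 Å at the product end of the path.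

How far has each bond come? Here the charges are IAO charges and the bond orders are of Wiberg's kind, in the IAO basis. According to the calculation, C9-C3 has made 55% of its change in bond order at the transition state, and C9-C2 has made 42% of its change in bond order. The bonds of the frame show a bond order of 1.26 for C3-C2 and a bond order of 1.22 for C3-N8.

Where between reactant and product does this point lie, and does the path pause anywhere? By the calculation, the saddle point is central, and the path has a single stage.

Does charge move among the ring carbons on the way up? The calculation puts C2 with a charge of 0.03 e at the reactant end of the path and C2 with a charge of 0.10 e at the transition state.

How high is the climb? For the energies, the level is B3LYP-D3(BJ)/def2-SVP in the gas phase and the energies are given in electronic energy, unless something else is named; a barrier is counted from the minimum at the reactant end of the path. The calculation finds that on this one geometry the barrier in electronic energy above the minimum at the reactant end of the path in the gas phase comes to 25.6 kcal/mol at M06-2X/def2-TZVP, 27.4 kcal/mol at ωB97M-V/def2-TZVP and 23.9 kcal/mol at B3LYP-D3(BJ)/def2-SVP.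

Where does the step end? The calculation gives a reaction energy of -34.2 kcal/mol in electronic energy between the minima at the two ends of the path at B3LYP-D3(BJ)/def2-SVP in the gas phase.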